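`CN(C)[C:4]([O:1][C@H:3](OC(F)(F)F)[CH:5]=[CH2:2])=[CH2:9]`

Six atoms carry all the change in this step: O1, C3, C5, C2, C9 and C4, which at the saddle point form a ring of six atoms in a boat shape. The starting material is `CN(C)[C:4]([O:1][C@H:3](OC(F)(F)F)[CH:5]=[CH2:2])=[CH2:9]`. In it O1 links C4 to C3. C4 bears the dimethylamino group and a double bond to the methylene end C9. C3 bears the trifluoromethoxy group and the vinyl unit made of C5 and C2.

To reach `CN(C)[C:4](=[O:1])[CH2:9][CH2:2]/[CH:5]=[CH:3]/OC(F)(F)F`, C9-C2 forms and O1-C3 breaks. Around the ring, C4-O1 rises to a double bond and C3-C5 rises to a double bond, while C9-C4 drops to a single bond and C5-C2 drops to a single bond. The outcome as drawn is an amide whose chain ends in an alkene that holds the trifluoromethoxy group.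

The saddle point and the minima on both sides were optimised at B3LYP-D3(BJ)/def2-SVP in the gas phase, and the other levels are single points on those structures. How high is the climb to this boat, and what does each of the other levels say about it? A word on bookkeeping comes before any energy: barriers are counted from the reactant at its lowest located minimum; unless something else is named they are given in electronic energy, in the gas phase, at B3LYP-D3(BJ)/def2-SVP.

For the barrier, keeping the structures of the saddle point and of the minima on both sides as B3LYP-D3(BJ)/def2-SVP gave them, the barrier in electronic energy above the reactant at its lowest located minimum in the gas phase is 20.6 kcal/mol at B3LYP-D3(BJ)/def2-SVP, 26.6 kcal/mol at M06-2X/6-31G(d) and 21.6 kcal/mol at PBE0-D3(BJ)/def2-TZVP.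

Next, what does the step give back once the amide is made? At the geometry's own level the computed result is a reaction energy in electronic energy between the separate, relaxed molecules of the two sides at B3LYP-D3(BJ)/def2-SVP in the gas phase that comes to -31.4 kcal/mol. The second level yields a reaction energy in electronic energy between the separate, relaxed molecules of the two sides at M06-2X/6-31G(d)//B3LYP-D3(BJ)/def2-SVP in the gas phase that comes to -29.5 kcal/mol. The third level returns a reaction energy in electronic energy between the separate, relaxed molecules of the two sides at PBE0-D3(BJ)/def2-TZVP//B3LYP-D3(BJ)/def2-SVP in the gas phase that comes to -33.3 kcal/mol.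

What remains is the shift of the barrier against the geometry's own level: in electronic energy in the gas phase, the change from B3LYP-D3(BJ)/def2-SVP to M06-2X/6-31G(d)//B3LYP-D3(BJ)/def2-SVP raises the barrier, counted from the reactant at its lowest located minimum, by 6.0 kcal/mol.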